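I start with what is drawn. `C=C/[CH:9]=[N+:5](/C)[O-:4].C[C:3](C)=[N:1]CC#N>>C=C[C@@H:9]1[N:5](C)[O:4][N:1](CC#N)[C:3]1(C)C` C9 carries a vinyl group and one hydrogen, and it is double-bonded to N5. N5 carries a methyl group and O4, with a positive formal charge on N5 and a negative one on O4. In the other partner, C3 carries two methyl groups and is double-bonded to N1. N1 carries the cyanomethyl group.

Now I read the change across the arrow. C9-C3 forms. O4-N1 forms. C9-N5 drops to a single bond, and C3-N1 does too. The product holds a ring of five atoms: C9, N5, O4, N1 and C3.

As drawn, from left to right, this step is a 1,3-dipolar cycloaddition of a nitrone to an imine. This way round is one of two ways in which these two partners could add; calculation alone does not settle which way such partners take in an experiment.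

I fix the shape next. At the saddle point the reacting atoms form a ring of five atoms, and the arrangement is exo. The saddle point and the minima on both sides were optimised at B3LYP-D3(BJ)/def2-SVP. Every other level I take up is a single point on those geometries. Two questions stay open. How high is the barrier at each level? How large is the reaction energy at each?

The level is B3LYP-D3(BJ)/def2-SVP in the gas phase, the energies are given in electronic energy and a barrier is counted from the separated molecules, unless something else is named.

I begin with the geometry's own level. The calculation finds a barrier of 26.0 kcal/mol above the separated molecules, in electronic energy at B3LYP-D3(BJ)/def2-SVP in the gas phase. For the two sides, it has a 12.9 kcal/mol reaction energy between the separate, relaxed molecules of the two sides, in electronic energy at B3LYP-D3(BJ)/def2-SVP in the gas phase.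

I keep the functional and change the basis set. What does B3LYP-D3(BJ)/def2-TZVP give? This single point yields a barrier of 33.1 kcal/mol above the separated molecules, in electronic energy at B3LYP-D3(BJ)/def2-TZVP//B3LYP-D3(BJ)/def2-SVP in the gas phase. The two sides stand at a 20.5 kcal/mol reaction energy between the separate, relaxed molecules of the two sides, in electronic energy at B3LYP-D3(BJ)/def2-TZVP//B3LYP-D3(BJ)/def2-SVP in the gas phase. From B3LYP-D3(BJ)/def2-SVP to B3LYP-D3(BJ)/def2-TZVP//B3LYP-D3(BJ)/def2-SVP the barrier, counted from the separated molecules, rises by 7.1 kcal/mol; both barriers are in electronic energy in the gas phase.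

Now I change the functional. The saddle point is assigned a barrier of 30.2 kcal/mol above the separated molecules, in electronic energy at M06-2X/6-311+G(d,p)//B3LYP-D3(BJ)/def2-SVP in the gas phase. Its two sides come with an 8.1 kcal/mol reaction energy between the separate, relaxed molecules of the two sides, in electronic energy at M06-2X/6-311+G(d,p)//B3LYP-D3(BJ)/def2-SVP in the gas phase. From B3LYP-D3(BJ)/def2-SVP to M06-2X/6-311+G(d,p)//B3LYP-D3(BJ)/def2-SVP the barrier, counted from the separated molecules, rises by 4.2 kcal/mol; both barriers are in electronic energy in the gas phase.

I stay with that functional and take the other basis set. Here I get a barrier of 33.2 kcal/mol above the separated molecules, in electronic energy at M06-2X/def2-TZVP//B3LYP-D3(BJ)/def2-SVP in the gas phase. Beside it stands a 10.3 kcal/mol reaction energy between the separate, relaxed molecules of the two sides, in electronic energy at M06-2X/def2-TZVP//B3LYP-D3(BJ)/def2-SVP in the gas phase. From B3LYP-D3(BJ)/def2-SVP to M06-2X/def2-TZVP//B3LYP-D3(BJ)/def2-SVP the barrier, counted from the separated molecules, rises by 7.2 kcal/mol; both barriers are in electronic energy in the gas phase.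

One level remains. It pairs a third functional with the basis set of the geometry's own level. I get a barrier of 23.9 kcal/mol above the separated molecules, in electronic energy at PBE0-D3(BJ)/def2-SVP//B3LYP-D3(BJ)/def2-SVP in the gas phase. Beside it stands a 6.8 kcal/mol reaction energy between the separate, relaxed molecules of the two sides, in electronic energy at PBE0-D3(BJ)/def2-SVP//B3LYP-D3(BJ)/def2-SVP in the gas phase. From B3LYP-D3(BJ)/def2-SVP to PBE0-D3(BJ)/def2-SVP//B3LYP-D3(BJ)/def2-SVP the barrier, counted from the separated molecules, falls by 2.1 kcal/mol; both barriers are in electronic energy in the gas phase.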